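`CC[O:3][CH2:1][C:6]#[CH:5]`

On the methylene carbon C1 sits an ethoxy group, whose oxygen is O3; next to C1 stands the alkyne carbon C6, and the terminal alkyne carbon C5 bears one hydrogen: `CC[O:3][CH2:1][C:6]#[CH:5]>>CC[O:3][CH:5]=[C:6]=[CH2:1]`. A carbon-oxygen bond forms, a carbon-oxygen bond breaks, a carbon-carbon single bond becomes a double bond and a carbon-carbon triple bond becomes a double bond: this pattern the step shares with the other members of its class, steps that start from one molecule, all from two public data sets, all recomputed alike. The sorting looks at the changing bonds and at which of them share an atom, at nothing beyond in the molecule; the members hold up to 8 non-hydrogen atoms.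

What kind of molecule is the reactant? It is an ether: O3 links an ethyl group to a propargyl group, and the propargyl group supplies the three-carbon chain C1, C6, C5.

Which bonds change? The bond O3-C1 breaks and a new bond O3-C5 forms, and the ethoxy group passes from one end of the three-carbon chain to the other. The triple bond C6-C5 becomes a double bond, and C1-C6 rises to a double bond.

What shape do the reacting atoms take at the saddle point? There O3, C1, C6 and C5 form a ring of four atoms.

What is new in the product? It is an allene: C6 now carries two double bonds, one to C1 and one to C5. C5 now bears the ethoxy oxygen and one hydrogen, and C1 is a methylene end with two hydrogens.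

Counted from the minimum at the reactant end of the path: electronic energies, gas phase, geometries from B3LYP-D3(BJ)/def2-SVP throughout.

At B3LYP-D3(BJ)/def2-SVP this step's barrier is 67.5 kcal/mol, at ωB97M-V/def2-TZVP 67.4 kcal/mol: a move by -0.1 kcal/mol. That move has a median of +0.1 kcal/mol in its class (34 steps computed alike) and runs from -0.8 kcal/mol to +3.0 kcal/mol in eight of ten: this step lies inside that span. A small median move, +0.1 kcal/mol: the allowance is what to mind; for a next step computed alike expect the barrier at ωB97M-V/def2-TZVP within 2.9 kcal/mol of its barrier at B3LYP-D3(BJ)/def2-SVP plus the class's median: the sum lay that near in eight of ten or more of the steps counted. This step's own barriers, 67.5 kcal/mol at B3LYP-D3(BJ)/def2-SVP and 67.4 kcal/mol at ωB97M-V/def2-TZVP, differ by 0.1 kcal/mol; once the median is added the distance is 0.2 kcal/mol (the sum: 67.6 kcal/mol): within the allowance; for this one step adding the median widens the miss. This step is one of the 34 steps counted.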